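Every bond stays in place in what follows, each atom keeps its partners, and start and end carry the same drawing. The step, each time, is the passage of two linked aromatic rings through one plane. Take `c1(C(C)(C)C)ccc(cc1)[CH2:1][c:2]1[c:8](-[c:9]2[c:7]([Br:10])ccc[cH:5]2)[n:3]([CH2:6]C(Nc2ccc([N+]([O-])=O)cc2)=O)c(n1)N`, compound P. Its axis, C8-C9, joins a benzene ring to a five-membered ring holding two nitrogens, with an amino group on the carbon between them. Out on the five-membered ring, one arm ends in a benzene ring with a tert-butyl group, and the other runs through an amide to a nitrobenzene ring. Set beside it `N(C)(C)[CH2:16][c:14]1n2ccc(C)cc2[n:15][c:11]1-[c:13]1[cH:17]cc(c[c:18]1Br)[N+]([O-])=O`, compound Q. Its axis, C11-C13, also joins a benzene ring to a five-membered ring holding two nitrogens, but here that ring is fused to a six-membered ring with a methyl group, and the benzene ring carries a nitro group. One arm on the five-membered ring ends in a dimethylamino group. The origin of energies and coordinates is the neural network potential OrbMol v2.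

What stands beside each axis? Around C8-C9 of compound P, N3 bears a methylene carbon, C2 bears a methylene carbon, C5 bears a hydrogen and C7 bears a bromine. And in the other drawing? Of the four atoms beside the axis of compound Q, N15 is bare, C14 bears a methylene carbon, C17 bears a hydrogen and C18 bears a bromine. Lay the two side by side and you see the benzene side repeat itself, while the five-membered side parts company at the ring nitrogen, N3 against N15. Which atoms meet when the rings pass? Going through the plane brings C2 of compound P past C5 and N3 past C7. In the flat form of compound Q C14 lines up with C17, and N15 with C18.

Now watch the first drawing move. How far do the rings turn? The angle between the two ring planes of compound P reads 14° in the transition structure, against about 65° in the first minimum and about 85° in the second minimum. The torsion C2-C8-C9-C7 of compound P measures 173° in the transition structure. Where does the passage pinch? Where C2 of compound P passes C5, H1···H5 closes to 2.07 Å in the transition state. At the transition state, where N3 of compound P meets C7, H6···Br10 is down to 2.57 Å. And what does the axis do? The angle C8-C9-C7 of compound P is 123° in the first minimum, 132° in the transition structure and 124° in the second minimum. C8-C9 of compound P is 1.47 Å in the first minimum, 1.49 Å at the saddle and 1.48 Å in the second minimum. What about the second drawing? The angle between the two ring planes of compound Q reads 6° in the transition structure, against about 55° in the first minimum and about 80° in the second minimum. Where C14 of compound Q passes C17, the nearest approach is H16···H17 at 1.94 Å. The potential aims to copy ωB97M-V/def2-TZVPD.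

What does the passage cost? Barriers count from the starting form, as gas-phase electronic energy. You pay a barrier of 25.3 kcal/mol for compound P, and you find a climb of 6.9 kcal/mol to the saddle point for compound Q. One starting conformer of each molecule was followed. What of the two ends? End minus start of compound P is 0.8 kcal/mol, too little to call one the lower. Each molecule has a single located transition state here, and others may exist. And the ends of the other step? End minus start of compound Q comes to 0.7 kcal/mol, and the two count as level. From compound Q to compound P the barrier goes up by 18.4 kcal/mol. Before you pin that gap on the axis alone, look back at the outer arms and the fused ring. The molecules differ in more than the groups beside the axis.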